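`[Au+:7]<-1(<-[C:6](#[C:4]1C)c1cccc(C2CCN(C(c3ccccc3)=O)[N:5]=2)c1[NH2:3])<-[C:2]1N(CCN1c1c(C)cc(C)cc1C)c1c(C)cc(C)cc1C`

A: The saturated carbene ring on gold, its mesityl groups, the benzoyl group on the ring holding N5 and the methyl on C4 stay in place on both sides of the step.

B: Here is the step: `[Au+:7]<-1(<-[C:6](#[C:4]1C)c1cccc(C2CCN(C(c3ccccc3)=O)[N:5]=2)c1[NH2:3])<-[C:2]1N(CCN1c1c(C)cc(C)cc1C)c1c(C)cc(C)cc1C>>[Au:7]([C:6]1=[C:4](C)[NH2+:3]c2c1cccc2C1CCN([N:5]=1)C(=O)c1ccccc1)<-[C:2]1N(CCN1c1c(C)cc(C)cc1C)c1c(cc(cc1C)C)C`.

A: The step is the closure of a five-membered ring by a neighbouring heteroatom on a gold-bound alkyne. The benzene ring carries the alkyne, N3 and the ring holding N5, with N3 between the other groups.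

B: The source of both geometries and energies is OrbMol v2 (a neural network potential).

A: What sits on the metal?

B: At the start Au7 bears a dimesityl imidazolidinylidene carbene. An arrow shows a ligand atom that lends electrons to the metal, and arrows from neighbouring carbons stand together for one side-on hold. Here C6 and C4 of the alkyne are that unit.

A: As the drawing has it, C4-N3 forms while Au7-C4 breaks. In the final form Au7 holds C2 and C6, and C6, C4 and N3 all belong to the new ring, where N3 still carries H3. The whole is a singly charged cation, computed without a counterion.

B: The forecaster had the structures, the type of step, the method and a remark on the start, and no number. The forecaster took N3 as the attacker at C4, the carbon with the methyl, with gold sliding onto C6 to leave a vinyl gold. It judged that the saturated carbene, a strong donor, tempered the pull of the alkyne on the nitrogen, while cationic gold still activated it well and the mesityl groups mattered little. It expected a moderate barrier, reasoning that the nitrogen lone pair was shared with the ring and held awkwardly by the ortho geometry, that the alkyne had to bend and gold to slip, and that the methyl hindered a little yet helped to carry positive charge. The forecaster then weighed the new gold-carbon and carbon-nitrogen bonds against the lost aniline conjugation, a ring not yet truly aromatic and costly charge on nitrogen. It reasoned that ring nitrogen N5, accepting a hydrogen bond from the acidic H3, tipped the balance to mild exothermicity. It pictured the saddle point as central to slightly early, with gold moving to an almost sigma bond with C6.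

A: OrbMol v2 aims to copy ωB97M-V/def2-TZVPD; a small network taught at that level on similar steps corrected its electronic energies.

B: Take the energies first, then the distances.

A: Values are gas-phase electronic energy, measured from the first minimum.

B: The path climbs to a saddle point 23.8 kcal/mol above the start.

A: The barrier rests on one initial conformer.

B: The forecast of 13.0 kcal/mol for the barrier proved 10.8 kcal/mol too low.

A: The second minimum sits 1.0 kcal/mol below the first. The final form faces a return barrier of 24.8 kcal/mol. Zero-point energy is left out of the electronic energies.

B: On end minus start the forecaster said -6.0 kcal/mol, which is 5.0 kcal/mol too low.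

A: How far apart do C4 and N3 stand?

B: C4-N3 moves from 2.18 Å at the top of the barrier to 1.50 Å in the final form. On C4-N3 at the saddle point the forecaster said 2.00 Å, which is 0.18 Å too short.

A: And gold on C4?

B: In the starting form Au7-C4 is 2.24 Å, at the top of the barrier 2.59 Å, in the final form 3.00 Å. On Au7-C4 at the saddle the forecaster said 2.75 Å, which is 0.16 Å too long.

A: How does gold hold C6 along the path?

B: Au7-C6 measures 2.11 Å at the top of the barrier, against 2.28 Å in the starting form and 2.04 Å in the final form. The angle Au7-C6-C4 reads 97° at the top of the barrier, against 73° in the starting form and 123° in the final form.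

A: What of the alkyne bond itself?

B: C6-C4 is 1.27 Å at the top of the barrier, against 1.23 Å in the starting form and 1.34 Å in the final form.

A: And the angle at gold?

B: At the top of the barrier the angle C2-Au7-C6 is 162°, in the final form 157°.

A: What of the contact between H3 and N5?

B: The contact H3···N5 reads 2.0 Å at the top of the barrier, against 1.9 Å in the starting form and 2.6 Å in the final form.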